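Both sides of the step hold the same atoms, the same bonds and the same drawing; only the angle about a single bond between rings differs. The step, each time, is a biaryl-type turn through the plane. Each molecule carries this moving bond between aromatic rings, with substituents on the atoms beside it. A neural network potential named OrbMol v2 yielded geometries and energies.

First comes `[c:7]1(-[c:1]2[c:8](c(COc3ccc(cc3)S(CC(=O)O)(=O)=O)cc[cH:6]2)C)[c:2](on[c:4]1[CH3:5])C`, molecule A. Its axis joins C7 of an isoxazole ring to C1 of a benzene ring, and that benzene ring carries, away from the axis, an ether arm leading through another benzene ring to a sulfonylacetic acid. In the isoxazole, C2 stands beside the ring oxygen and C4 beside the ring nitrogen. Next to the axis of molecule A, C4 bears a methyl group, C2 bears a methyl group, C8 bears a methyl group and C6 bears a hydrogen. Going through the plane brings C4 of molecule A past C6 and C2 past C8.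

Next comes `c12c[c:13]([O:10]C)[c:9](-[c:11]3[c:15]([CH3:14])on[c:12]3C)[cH:16]c1n(Cc1ccc(F)cc1)nc2`, molecule B. Its axis joins C9, on the benzene part of an indazole, to C11 of an isoxazole ring, and a fluorobenzyl group sits on a nitrogen of the indazole. Of the four atoms beside the axis of molecule B, C16 bears a hydrogen, C13 bears a methoxy group, C15 bears a methyl group and C12 bears a methyl group. At the transition state C13 of molecule B faces C15 and C16 faces C12.

Then comes `[c:22]1([CH3:19])cc(CNCc2ccccc2)[c:23]([n:24]1-[c:17]1[c:20](ccc([cH:18]1)C)C)C`, molecule C. Its axis joins the pyrrole nitrogen N24 to C17 of a benzene ring; the pyrrole carries a benzylaminomethyl arm, and the benzene ring carries another methyl group away from the axis. Of the four atoms beside the axis of molecule C, C20 bears a methyl group, C18 bears a hydrogen, C22 bears a methyl group and C23 bears a methyl group. Going through the plane brings C22 of molecule C past C18 and C23 past C20.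

How do the barriers of these molecules rank?

Counting starts at the starting form, in gas-phase electronic energy. The computed paths cross a saddle point 9.0 kcal/mol above the start for molecule B and a saddle point 17.3 kcal/mol above the start for molecule A. The remaining path takes a climb of 35.7 kcal/mol to the saddle point for molecule C. A single starting conformer stands behind each barrier.

The twist about C9-C11 of molecule B reads 1° at the saddle point, against about 50° in the first minimum and about 55° in the second minimum. At the saddle point the twist of one ring against the other of molecule A comes to 5°; it is about 60° in the first minimum and about 65° in the second minimum. The twist about N24-C17 of molecule C goes from about 85° in the first minimum to 11° at the saddle point and to about 90° in the second minimum. Each molecule has a single computed transition state here, and more may exist.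

In molecule A, H5 is a methyl hydrogen and H6 a ring hydrogen. At the transition state, where C4 of molecule A meets C6, H5···H6 is down to 1.95 Å. In molecule B, O10 is the methoxy oxygen and H14 a methyl hydrogen on the isoxazole. At the saddle point, where C13 of molecule B meets C15, O10···H14 is down to 2.40 Å. In molecule C, H19 is a methyl hydrogen on the pyrrole and H18 a ring hydrogen on the benzene. Where C22 of molecule C passes C18, the nearest approach is H19···H18 at 1.86 Å. The potential imitates ωB97M-V/def2-TZVPD.

The end of molecule B lies 1.3 kcal/mol above the start. The end of molecule A lies at 0.2 kcal/mol against the start, which counts as level. These molecules differ in more than the groups beside the axis. The second minimum of molecule C sits 2.7 kcal/mol above the first. Ranked by rising barrier: molecule B, molecule A, molecule C.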